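`C[CH2:2][N:4]=[O:6].N/[N:7]=[CH:5]\N`

C2-C5 and N4-N7 form and C2-N4 breaks in the reaction `C[CH2:2][N:4]=[O:6].N/[N:7]=[CH:5]\N>>C[CH2:2][C@H:5](N)[N:7](N)[N:4]=[O:6]`. The class of this step gathers steps that start from two molecules, drawn from a public data set and recomputed alike, in each of which, as here, a carbon-carbon bond forms, a nitrogen-nitrogen bond forms, a carbon-nitrogen bond breaks and a carbon-nitrogen double bond becomes a single bond. Of a structure only the changing bonds, and which of them have an atom in common, decide on membership; 10 non-hydrogen atoms is the largest member's size.

What does each molecule bring? One is nitrosoethane: an ethyl group whose methylene carbon C2 is bonded to N4, and N4 carries O6 through a double bond. C2 bears a methyl group and two hydrogens. The other is an open chain of four non-hydrogen atoms, with C5 doubly bonded to N7. C5 bears a hydrogen and an amino group; N7 bears a second amino group.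

Which partners change? C2 gives up N4 and takes C5 as its new neighbour, and N4 takes N7 in its place. C5-N7 drops to a single bond.

What shape do the reacting atoms take at the saddle point? Four of the five labelled atoms form a ring there; the other lies outside it.

What does the product hold that is new? One open-chain molecule holds all the non-hydrogen atoms. C5 now bears the ethyl group, an amino group, a hydrogen and N7, and it is a stereocentre, drawn with one configuration. N7 now bears C5, an amino group and the nitroso group, whose nitrogen is N4.

Electronic energies in the gas phase, barriers from the separated molecules; both levels on geometries from B3LYP-D3(BJ)/def2-SVP. At B3LYP-D3(BJ)/def2-SVP this step's barrier is 43.5 kcal/mol, at ωB97M-V/def2-TZVP 56.6 kcal/mol: a move by +13.1 kcal/mol. The 44 steps of its class computed alike show +6.7 kcal/mol in the median for that change, eight of ten between +4.8 kcal/mol and +9.7 kcal/mol: this step lies over the upper end of that span. Take the barrier at B3LYP-D3(BJ)/def2-SVP of a next step computed alike and add the median of its class; the barrier at ωB97M-V/def2-TZVP should lie within 3.0 kcal/mol of that: eight of ten or more of the counted steps lay inside. If nothing is added, this step's barrier at B3LYP-D3(BJ)/def2-SVP is 13.1 kcal/mol off the one at ωB97M-V/def2-TZVP; adding the median gives 50.2 kcal/mol and leaves 6.4 kcal/mol: outside the allowance. This step is one of the 44 steps counted.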